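How high is the barrier for this step, `c1cccc2C(=O)C(N([C:9]([O:6][C:4](C)([CH3:7])C)=[O:5])[C@@H](c3ccccc3)C)=CC(c21)=O>>[OH:5][C:9](=[O:6])N([C@@H](c1ccccc1)C)C1C(=O)c2c(cccc2)C(C=1)=O.[CH2:7]=[C:4](C)C`, and what does its transition state look like?

The forecaster pictured a concerted cyclic elimination on first sight of these structures. The reaction is a loss of isobutene from a tert-butyl carbamate. As drawn, O5-H7 forms, O6-C4 breaks and C7-H7 breaks. C9-O5 drops to a single bond, C9-O6 rises to a double bond and C4-C7 rises to a double bond.

The forecaster reasoned that the elimination would be strongly asynchronous. It expected O6-C4 to stretch well before the proton transfer. C4 should become a flattened cation-like centre facing a carboxylate-like unit. The transition state should look like a polar ion pair held together by a hydrogen in flight.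

For the barrier, the forecaster reasoned that the electron-poor quinone ring would draw away the nitrogen lone pair. That should make O5 less basic and should slightly hinder proton capture. It should also make the departing carboxylate-like fragment a better leaving group. The forecaster judged that this second effect would modestly dominate because carbon-oxygen cleavage would come first. It concluded that the barrier would sit a little below that of a simple tert-butyl ester.

For the geometry, the forecaster expected O6-C4 to be strongly elongated as a mark of the ion-pair character. It expected only a moderate stretch of C7-H7, with the hydrogen closer to carbon. The forecaster reasoned that O5 would accept that hydrogen late from a highly acidic, cation-like methyl group.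

Now let us turn to the calculation. OrbMol v2 (a neural network potential) provided the energies and structures. The potential imitates ωB97M-V/def2-TZVPD. Each electronic energy holds a correction from a small network trained on like steps at the potential's target DFT level. Gas-phase electronic energy is meant, counted from the path's first minimum.

For this step the computation returns an activation barrier of 40.6 kcal/mol, and the blind guess of 38.0 kcal/mol for the barrier ended up 2.6 kcal/mol too low. The step as a whole comes with an energy change of 11.6 kcal/mol between the path's two minima, where the products remain together as one complex. The barrier comes from a single initial conformer.

Next we look at the bonds themselves. The bond orders are Wiberg's, by GFN2-xTB. Around C9 the saddle point has a bond order of 1.36 for C9-O5 in the transition structure and a bond order of 1.45 for C9-O6. On the isobutene side the same structure shows a bond order of 1.37 for C4-C7.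

At O5 the computed structure shows a bond order of 0.28 for O5-H7. The two distances to compare for this pair of atoms are O5-H7 at 1.40 Å at the transition state and O5-H7 at 0.97 Å at the product end of the path.

Turning to C4, we find a bond order of 0.19 for O6-C4 in the transition structure. Two lengths belong here: O6-C4 at 1.47 Å at the reactant end of the path and O6-C4 at 2.19 Å at the saddle point. The forecast of 2.35 Å for O6-C4 lay 0.16 Å too long.

The last bond to ask about is the one from C7 to the moving hydrogen, which shows a bond order of 0.54 for C7-H7. Beside that stand C7-H7 at 1.09 Å at the reactant end and C7-H7 at 1.26 Å in the transition structure. The guess of 1.30 Å for C7-H7 turned out 0.04 Å too long. Electronic energies include no zero-point energy, while a hydrogen moves in this step.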